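Look first at what is drawn in `COc1ccccc1[C:2]1=[CH:4][CH2:8][S:7](=O)(=O)[CH2:1]1`. You have a five-membered ring made of C1, C2, C4, C8 and S7. S7 carries two oxygens and stands between two methylene carbons, C1 and C8. C2 bears an aryl ring with a methoxy group ortho to the point of attachment, and C2 is doubly bonded to C4.

Which bonds must change? C1-S7 breaks and C8-S7 breaks. C8-C4 rises to a double bond, C2-C1 rises to a double bond, and C4-C2 drops to a single bond. You are left with the diene `C=CC(=C)c1ccccc1OC` and `O=S=O`. The step drawn here, read from left to right, is a cheletropic loss of sulfur dioxide from a 3-sulfolene to a diene.

How high should this climb be, and where should the reaction end? From the structures the forecaster reasoned that the barrier would depend on how far the ring must stretch the two carbon-sulfur bonds. It expected the aryl group on C2 to lower the barrier and the reaction energy slightly through conjugation with the diene. The forecaster judged that the reaction would be uphill in electronic energy. It reasoned that two strong carbon-sulfur bonds would be traded for one extra carbon-carbon pi bond and a very stable sulfur dioxide molecule. It argued that any entropic payoff would be absent from an electronic energy.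

Now to the calculation. The level is ωB97M-V/def2-TZVP//B3LYP-D3(BJ)/def2-SVP in the gas phase and the energies are given in electronic energy, unless something else is named; a barrier is counted from the reactant at its lowest located minimum. How high is the saddle point? The step has a 35.0 kcal/mol barrier in electronic energy above the reactant at its lowest located minimum at ωB97M-V/def2-TZVP//B3LYP-D3(BJ)/def2-SVP in the gas phase. The blind forecast of 31.0 kcal/mol for the barrier in electronic energy above the reactant at its lowest located minimum at ωB97M-V/def2-TZVP//B3LYP-D3(BJ)/def2-SVP in the gas phase was 4.0 kcal/mol too low.

And the far end of the step? There the calculation arrives at a reaction energy in electronic energy between the separate, relaxed molecules of the two sides at ωB97M-V/def2-TZVP//B3LYP-D3(BJ)/def2-SVP in the gas phase that comes to 19.8 kcal/mol. Turning to the products' side, the blind forecast of 15.0 kcal/mol for the reaction energy in electronic energy between the separate, relaxed molecules of the two sides at ωB97M-V/def2-TZVP//B3LYP-D3(BJ)/def2-SVP in the gas phase was 4.8 kcal/mol too low.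

From where do you count a barrier? The path has a starting point of its own, and that zero gives a 34.7 kcal/mol barrier in electronic energy above the minimum at the reactant end of the path at ωB97M-V/def2-TZVP//B3LYP-D3(BJ)/def2-SVP in the gas phase.

Now keep the structures and change the method. With the saddle point and the minima on both sides kept as optimised at B3LYP-D3(BJ)/def2-SVP, the barrier in electronic energy above the reactant at its lowest located minimum in the gas phase comes to 19.7 kcal/mol at B3LYP-D3(BJ)/def2-SVP, 25.9 kcal/mol at B3LYP-D3(BJ)/def2-TZVP, 27.5 kcal/mol at PBE0-D3(BJ)/def2-SVP, 35.3 kcal/mol at ωB97X-D/def2-TZVP and 35.0 kcal/mol at ωB97M-V/def2-TZVP. What does each change amount to? Set against B3LYP-D3(BJ)/def2-SVP, B3LYP-D3(BJ)/def2-TZVP//B3LYP-D3(BJ)/def2-SVP raises the barrier, counted from the reactant at its lowest located minimum, by 6.2 kcal/mol, both in electronic energy in the gas phase. Next, set against B3LYP-D3(BJ)/def2-SVP, PBE0-D3(BJ)/def2-SVP//B3LYP-D3(BJ)/def2-SVP raises the barrier, counted from the reactant at its lowest located minimum, by 7.8 kcal/mol, both in electronic energy in the gas phase. Then comes the third comparison: set against B3LYP-D3(BJ)/def2-SVP, ωB97X-D/def2-TZVP//B3LYP-D3(BJ)/def2-SVP raises the barrier, counted from the reactant at its lowest located minimum, by 15.6 kcal/mol, both in electronic energy in the gas phase.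

What of a surrounding medium? Going from the gas phase to a conductor-like polarizable continuum model of acetonitrile at B3LYP-D3(BJ)/def2-SVP, in electronic energy, raises the barrier, counted from the reactant at its lowest located minimum, by 2.3 kcal/mol. With the other model of that solvent, going from the gas phase to the SMD (solvation model based on density) continuum model of acetonitrile at B3LYP-D3(BJ)/def2-SVP, in electronic energy, raises the barrier, counted from the reactant at its lowest located minimum, by 2.5 kcal/mol. A second solvent comes next: going from the gas phase to a conductor-like polarizable continuum model of toluene at B3LYP-D3(BJ)/def2-SVP, in electronic energy, raises the barrier, counted from the reactant at its lowest located minimum, by 1.4 kcal/mol. Its other model completes the set: going from the gas phase to the SMD (solvation model based on density) continuum model of toluene at B3LYP-D3(BJ)/def2-SVP, in electronic energy, raises the barrier, counted from the reactant at its lowest located minimum, by 1.5 kcal/mol.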